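The starting material is `C[C:4](=[C:2]=N)[CH2:3][CH:1]=O`. Reading the drawing, C4 carries a methyl group, a cumulated double bond to C2, which in turn is doubly bonded to a nitrogen bearing one hydrogen, and a methylene carbon, C3. On C3 hangs the aldehyde carbon C1. The product is `[H]/N=[C:2](/[CH:1]=O)[C:4](C)=[CH2:3]`. Here the aldehyde carbon sits on C2, next to the nitrogen, and C3 has turned into a terminal methylene end on C4.

Put side by side, the two drawings tell what has to happen. C2-C1 forms. C1-C3 breaks. C4-C3 rises to a double bond, and C2-C4 drops to a single bond. The formyl group walks from C3 to C2, past C4, and the four carbons C1, C2, C4 and C3 make up a ring of four atoms at the transition state. Nothing leaves the molecule and nothing joins it; one molecule goes in and one comes out.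

How high is the hill for such a shift, and what can be said about it from relatives, with this molecule left aside? For that a set of related reactions is needed.

What makes these reactions one class: C2-C1 forms, C1-C3 breaks, and C4-C3 and C2-C4 change their bond order; one reactant molecule; the RGD1 data set, computed anew at B3LYP-D3(BJ)/def2-SVP. Nothing else is shared by rule. The numbers of the class are counted over 55 of the reactions of this class from the RGD1 data set that we have computed anew, each with a path of our own that joins its two ends.

Before leaning on such a set, it is fair to ask how well it serves its own members. As to conventions, the level is ωB97M-V/def2-TZVP//B3LYP-D3(BJ)/def2-SVP in the gas phase and the energies are given in electronic energy, unless something else is named; a barrier is counted from the minimum at the reactant end of the path. Tested on itself, the set shows a mean absolute error of 13.1 kcal/mol for the card's own estimate of the barrier in electronic energy (the median of the other members), each member left out in turn.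

Where does the set sit? The anchor is a median barrier of the class of 66.0 kcal/mol in electronic energy above the minimum at the reactant end of the path. How wide is the spread around it? At one end stands a 10th-percentile barrier of the class of 47.8 kcal/mol. At the other end stands a 90th-percentile barrier of the class of 89.3 kcal/mol. For the energy change from end to end, the count yields a median reaction energy of the class of 6.2 kcal/mol in electronic energy.

Now to the formyl shift itself. Judged from its relatives, the class card's estimate of 66.2 kcal/mol for the barrier in electronic energy above the minimum at the reactant end of the path at ωB97M-V/def2-TZVP//B3LYP-D3(BJ)/def2-SVP in the gas phase, made without this reaction, came out 5.4 kcal/mol too high. The optimised path for this molecule has a 60.8 kcal/mol barrier in electronic energy above the minimum at the reactant end of the path at ωB97M-V/def2-TZVP//B3LYP-D3(BJ)/def2-SVP in the gas phase. Across the whole step the calculation finds a reaction energy of -6.5 kcal/mol in electronic energy between the minima at the two ends of the path at ωB97M-V/def2-TZVP//B3LYP-D3(BJ)/def2-SVP in the gas phase.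

What remains is the geometry at the top of the hill. How far apart are the migrating carbon and its two partners there? Among the relatives there is a median C1-C3 length of 1.94 Å at the transition states of the class, and a 90th-percentile C2-C1 length of 2.38 Å. For the new bond, the class card's estimate of 1.98 Å for C2-C1 at the transition state, made without this reaction, came out 0.11 Å too long. For the old bond, the class card's estimate of 1.96 Å for C1-C3 at the transition state, made without this reaction, came out 0.03 Å too long. At this molecule's own saddle point, C2-C1 at the transition state, 1.87 Å, is shorter than C1-C3, 1.93 Å. Which of the two changes has come further by then? On that count, the bond orders are of Wiberg's kind, in the IAO basis, at B3LYP-D3(BJ)/def2-SVP. By that measure, C1-C3 and C2-C1 are about equally far along at the transition state, and this is a central transition state.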